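In `[CH:1]#[N+:6][NH-:8]`, a single hydrogen sits on C1 and a single hydrogen on N8, the two ends of the chain C1, N6, N8; in `CCO[C:7](C)=[CH2:3]`, C7 carries an ethoxy group and a methyl group, and C3, at the other end of the double bond, carries two hydrogens. The product as drawn is `CCO[C@@:7]1(C)[NH:8][N:6]=[CH:1][CH2:3]1`. The step drawn here, read from left to right, is a 1,3-dipolar cycloaddition of a nitrile imine to an alkene. N6 carries the formal positive charge of the nitrile imine and N8 its formal negative charge. Two bonds form, C1-C3 and N8-C7, each joining an end of the nitrile imine to an end of the alkene double bond. C3-C7 drops to a single bond. C1-N6, drawn triple in the nitrile imine, is a double bond in the product, which carries no formal charges. The product is a ring of five atoms, with C7 as its stereocentre. The structures are the gas-phase ones throughout, and a solvent model is laid on them in single-point calculations; each barrier stands above the separated molecules; the barriers told here are electronic energies, all at B3LYP-D3(BJ)/def2-SVP. This step's barrier is 6.0 kcal/mol in the gas phase and 8.6 kcal/mol in a conductor-like polarizable continuum model of acetonitrile; that makes a shift of +2.6 kcal/mol. Across the 217 steps counted in this class, this change of medium moves the barrier by +2.2 kcal/mol in the median; +1.4 kcal/mol to +3.0 kcal/mol covers eight of ten steps; this step is one of the counted; it lies within that span. Turning to a further step of this class, the barrier in the gas phase plus 2.2 kcal/mol serves as the estimate of the one in the conductor-like model of acetonitrile; the margin that goes with the estimate is 0.8 kcal/mol, the farthest that the span runs from its median; what the margin covers is the shift's spread among the counted steps, not a model's error. On the present step 6.0 kcal/mol plus 2.2 kcal/mol comes out at 8.2 kcal/mol, and the calculation in the conductor-like model of acetonitrile has 8.6 kcal/mol; the gap, 0.4 kcal/mol, lies inside the margin; with nothing added the gap would be 2.6 kcal/mol.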